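`O=c1o[cH:8][cH:1][cH:3][c:6]1F.CO[C:4]#[C:5]C`

As drawn, fluorine sits on C6 of the pyrone, next to the ring's carbonyl carbon, while C8 carries a hydrogen and is bonded to the ring oxygen; on the alkyne, C4 bears a methoxy group and C5 a methyl group: `O=c1o[cH:8][cH:1][cH:3][c:6]1F.CO[C:4]#[C:5]C>>CO[C:4]1=[C:5](C)[C@H:8]2OC(=O)[C@:6]1(F)[CH:3]=[CH:1]2`. As drawn, from left to right, this step is a Diels-Alder reaction of a 2-pyrone with an alkyne. The ring of the pyrone holds five carbons and one oxygen. The alkyne is an open chain with its triple bond between the methoxy and methyl groups. The product is a single molecule, a bicyclic lactone in which three six-membered rings share two bridgehead carbons. Two bonds form: C6-C4 joins the fluorine-bearing carbon to the methoxy-bearing alkyne carbon, and C8-C5 joins the carbon beside the ring oxygen to the methyl-bearing one. C6 and C8 are the bridgeheads, and both are drawn with a defined configuration. C6 now holds fluorine, the carbonyl carbon, C3 and C4; C8 holds hydrogen, the ring oxygen, C1 and C5. Within the former pyrone, C6-C3 drops to a single bond, C1-C8 drops to a single bond, and C3-C1 rises to a double bond. C4-C5 drops to a double bond. By reaction energy is meant the difference between the separate, relaxed molecules of the two sides; electronic energies in the gas phase are used throughout; the two levels differ in how the energy is computed, not in the structures: the geometries are those of B3LYP-D3(BJ)/def2-SVP. The reaction energy of this step is -39.7 kcal/mol at M06-2X/def2-TZVP, -45.9 kcal/mol at ωB97M-V/def2-TZVP: a shift of -6.2 kcal/mol. In this class, with 389 steps counted, the median shift is -4.9 kcal/mol and eight of ten fall between -5.9 kcal/mol and -4.3 kcal/mol; this step, one of those counted, lies under that span. With a further step of this class in hand, take 4.9 kcal/mol off its reaction energy at M06-2X/def2-TZVP to estimate the one at ωB97M-V/def2-TZVP, usually to within 1.0 kcal/mol, that span's farthest reach from its median; that margin is on the change of level alone. Worked on this step, -39.7 kcal/mol less 4.9 kcal/mol makes -44.6 kcal/mol, where ωB97M-V/def2-TZVP gives -45.9 kcal/mol; the difference, 1.3 kcal/mol, is outside the margin.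

How often such an estimate holds was counted on some computed cases of the class; for further cases it may hold less often.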